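`O=[S@:9]1[CH2:6][CH:5]=[CH:3][C@H:2](C(F)(F)F)[O:7]1`

The sultine on the left of the step is a six-membered ring. Its sulfur, S9, carries an exocyclic oxygen and is bonded within the ring to the oxygen O7 and to the methylene carbon C6. The trifluoromethyl group sits on C2, the ring carbon bonded to O7. Between C2 and C6 the ring runs through C3 and C5, which share its one carbon-carbon double bond. Both S9 and C2 are drawn as stereocentres, and the products as drawn keep neither.

The step as drawn is `O=[S@:9]1[CH2:6][CH:5]=[CH:3][C@H:2](C(F)(F)F)[O:7]1>>O=[S:9]=[O:7].FC(F)(F)/[CH:2]=[CH:3]/[CH:5]=[CH2:6]`.

As drawn, from left to right, this step is a retro-hetero-Diels-Alder loss of sulfur dioxide from a sultine to a diene.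

Two bonds break in the drawing: C6-S9, which links the methylene carbon to sulfur, and C2-O7, which links the carbon bearing the trifluoromethyl group to the ring oxygen. C6-C5 and C3-C2 rise to double bonds, C5-C3 drops to a single bond, and O7-S9 gains double-bond character. On the right, S9 stands with both its oxygens, while C2 keeps the trifluoromethyl group and C6 becomes the methylene end of the diene. The transition state is exo, and the reacting atoms form a ring of six atoms there. The drawing leaves open the height and the place of that saddle point.

Energies are given in electronic energy at B3LYP-D3(BJ)/def2-SVP in the gas phase, unless something else is named, and a barrier is counted from the minimum at the reactant end of the path. Throughout, the bond orders are of Wiberg's kind, in the IAO basis and the charges are IAO charges.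

Watching C6-S9 and C2-O7 along the path, one finds that at 25% of the stretch of the path in which the bonds change the electronic energy at B3LYP-D3(BJ)/def2-SVP in the gas phase is 14.8 kcal/mol above the minimum at the reactant end of the path, with C6-S9 at 2.19 Å (bond order 0.62), C2-O7 at 1.63 Å (0.77).

Where does the transition state lie? The transition state comes at 45% of the stretch of the path in which the bonds change.

How high is the barrier? The step faces a barrier in electronic energy above the minimum at the reactant end of the path at B3LYP-D3(BJ)/def2-SVP in the gas phase that comes to 22.6 kcal/mol. Beside it stands a barrier in electronic energy above the minimum at the reactant end of the path at ωB97M-V/def2-TZVP//B3LYP-D3(BJ)/def2-SVP in the gas phase that comes to 29.0 kcal/mol.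

How far have the two breaking bonds come at the transition state? The two breaking bonds have made 55% of their change in bond order at the transition state, on average: by that measure (under 40% early, over 60% late) it is central; where it lies on the way, in per cent of the stretch, is another measure.

Then, for C6-S9 and C2-O7 once more, at 76% of the stretch of the path in which the bonds change the electronic energy at B3LYP-D3(BJ)/def2-SVP in the gas phase is 16.4 kcal/mol above the minimum at the reactant end of the path, with C6-S9 at 2.63 Å (bond order 0.15), C2-O7 at 2.31 Å (0.11).

At 76% of that stretch the path is not yet at its end: the energy there lies 7.8 kcal/mol above the minimum at the product end of the path. The calculation gives a reaction energy of 8.6 kcal/mol in electronic energy between the minima at the two ends of the path at B3LYP-D3(BJ)/def2-SVP in the gas phase.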